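The question: for the step `COC(=O)[C:3]#[N+:7][N-:2]C.c1csc([CH:8]=[O:4])c1>>COC(=O)[C:3]1=[N:7][N:2](C)[C@H:8](c2cccs2)[O:4]1`, which bonds change, what barrier does it carry in two kinds of calculation, and what allowance does a next step of its class need?

On the left, C3 carries a methyl ester group through its carbonyl carbon and N2 carries a methyl group, while C8 carries a hydrogen and a thiophene ring, joined at the ring carbon next to sulfur. As drawn, from left to right, this step is a 1,3-dipolar cycloaddition of a nitrile imine to a carbonyl group.

In the nitrile imine the reacting chain runs C3, N7, N2: C3 is joined to N7 by a triple bond, N7 bears a formal positive charge, and N2, singly bonded to N7, bears a formal negative charge. In the aldehyde, C8 is joined to O4 by a double bond. Two bonds form between the molecules: C3-O4 joins the carbon end of the chain to the carbonyl oxygen, and N2-C8 joins the nitrogen end to the carbonyl carbon. O4-C8 drops to a single bond. C3-N7 is a triple bond in the reactant and a double bond in the product. The formal charges on N7 and N2 are gone in the product. The two new bonds close a ring of five atoms, made up of C3, N7, N2, C8 and O4. In this ring C3 keeps the ester group and a double bond to N7, and C8, now bonded to O4 and N2, is a stereocentre as drawn.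

Counted from the separated molecules: electronic energies, gas phase, geometries from B3LYP-D3(BJ)/def2-SVP throughout. At M06-2X/def2-TZVP this step's barrier is 10.8 kcal/mol, at ωB97M-V/def2-TZVP 8.1 kcal/mol: a move by -2.7 kcal/mol. That move has a median of -2.0 kcal/mol in its class (39 steps computed alike) and runs from -3.3 kcal/mol to -1.5 kcal/mol in eight of ten: this step lies inside that span. The barrier at M06-2X/def2-TZVP with the class's median added came within 1.3 kcal/mol of the barrier at ωB97M-V/def2-TZVP in eight of ten or more of these steps: allow for as much on a next step of the class. This step's own sum, 8.8 kcal/mol, misses its barrier at ωB97M-V/def2-TZVP by 0.7 kcal/mol: within the allowance; taken as it is, the barrier at M06-2X/def2-TZVP misses that at ωB97M-V/def2-TZVP by 2.7 kcal/mol; this step is one of the 39 steps counted.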